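`CC(=O)/[CH:8]=[N+:2](/C)[O-:3].CS[C:4]#[CH:1]>>CS[C:4]1=[CH:1][O:3][N:2](C)[C@@H:8]1C(C)=O`

`CC(=O)/[CH:8]=[N+:2](/C)[O-:3].CO[C:4]#[CH:1]>>CO[C:4]1=[CH:1][O:3][N:2](C)[C@@H:8]1C(C)=O`

The pair shown is made of two reactions of a single class: each time, from left to right as drawn, a 1,3-dipolar cycloaddition of a nitrone to an alkyne.

Same in both: the nitrone on the left-hand side, with C8 double-bonded to N2, a methyl group and O3 on N2, a formal plus charge on N2, a formal minus charge on O3, and an acetyl group on C8. Its partner on the left-hand side is a terminal alkyne, C4 triple-bonded to C1, with a hydrogen on C1. The right-hand side is one molecule each time, a five-membered ring of C4, C1, O3, N2 and C8, carrying no formal charges. New on the right: C8-C4 forms and O3-C1 forms. C8-N2 drops to a single bond, and C4-C1 drops to a double bond. The changed group belongs to the alkyne. In the methylthio member, C4 carries a methylthio group through its sulfur; in the methoxy member, C4 carries a methoxy group through its oxygen. On the left-hand side the group therefore sits directly on an atom whose bonds change. On the right-hand side it is still on C4, now a ring atom bonded to C8 and double-bonded to C1.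

Lower means more negative or less positive, and a lower member is named only where the two differ by more than 1.0 kcal/mol; the level B3LYP-D3(BJ)/def2-SVP and the gas phase are common to the four reaction energies; one definition serves both members: right-hand side less left-hand side, taken between the separate, relaxed molecules of the two sides; neither kind of energy has structures of its own: structures and harmonic frequencies are those of B3LYP-D3(BJ)/def2-SVP; each free energy is that of ideal gases at 1 atm and 298.15 K; where two molecules become one, the free motion of two is traded for vibration in one, and the entropy so lost puts the reaction energy in free energy above the electronic one.

In electronic energy, -48.3 kcal/mol is computed as the reaction energy of the methylthio member, -49.7 kcal/mol as that of the methoxy member: a difference of 1.4 kcal/mol, and the methoxy member lies lower.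

For the reaction energy in free energy the calculation returns -31.9 kcal/mol for the methylthio member and -33.6 kcal/mol for the methoxy member; the methoxy member's reaction energy is the lower of the two, by 1.7 kcal/mol.

The difference, the methoxy member's reaction energy less the methylthio member's, is what a formal exchange would cost or give: the methoxy member's reaction forwards together with the methylthio member's backwards.

The methylthio member's reaction energy shifts by +16.4 kcal/mol between electronic energy and free energy; the methoxy member's shifts by +16.1 kcal/mol; the difference reads -1.4 kcal/mol in electronic energy and -1.7 kcal/mol in free energy and so changes by 0.3 kcal/mol.

Within the class (480 counted pairs from 459 reactions), this change of the kind of energy shifts a reaction energy by 16.8 kcal/mol and the difference within a pair by 0.5 kcal/mol, median sizes; in eight pairs out of ten the difference changes by at most 1.1 kcal/mol; of 313 pairs with a lower member in electronic energy, that member is still the lower in free energy in 283, the other one in none, and the call is too close in 30; this pair was itself counted for the class.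

If a pair is a new one of this class, no correction is applied: the difference in electronic energy is taken over in free energy, and eight times out of ten that misses by 1.1 kcal/mol or less; the lower member stays the lower in 283 of 313 pairs that can be ranked; single reaction energies are shifted at least twice as much, 16.8 kcal/mol against 0.5 kcal/mol in the median; the accuracy of the harmonic treatment is not what these counts test.

This pair: a change of 0.3 kcal/mol in the difference, within the 1.1 kcal/mol that covers eight pairs in ten; and the methoxy member keeps the lower reaction energy from electronic energy to free energy.

How often such an estimate holds was counted on some computed cases of the class; for further cases it may hold less often.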